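What is the barrier of the step `C[C:5](=[CH2:9])[CH:6]=[O:8].c1coc([CH:7]=[CH2:4])c1>>C[C:5]1=[CH:6][O:8][CH2:4][C@@H:7](c2ccco2)[CH2:9]1`, and on what does its value depend?

In `[CH2:9]=[C:5](C)[CH:6]=[O:8]`, C5 carries a methyl group and stands between the methylene end C9 and the aldehyde carbon C6, which is double-bonded to O8. In `[CH2:4]=[CH:7]c1ccco1`, C7 carries the furan ring and C4 is the methylene end of the vinyl group. As drawn, from left to right, this step is a hetero-Diels-Alder reaction of a heterodiene with an alkene. The new bonds are C9-C7 and O8-C4. C5-C6 rises to a double bond, while C9-C5, C6-O8 and C7-C4 each drop to a single bond. The product ring holds six atoms: O8, C4, C7, C9, C5 and C6. The transition state on this path is the exo one, with the reacting atoms in a ring of six.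

The forecaster expected the furan ring on C7 to lower the barrier by donating electron density. To the forecaster the methyl group on C5 would raise it slightly. The forecaster reasoned that turning two pi bonds into two sigma bonds would release energy. It thought the strong carbonyl pi bond given up would take back part of that gain. Lost conjugation between the vinyl group and the furan should also cost something.

Unless something else is named, an energy here is an electronic energy at ωB97M-V/def2-TZVP on geometries from B3LYP-D3(BJ)/def2-SVP in the gas phase and a barrier is counted from the separated molecules. The calculation gives a barrier that comes to 30.9 kcal/mol above the separated molecules, in electronic energy at ωB97M-V/def2-TZVP//B3LYP-D3(BJ)/def2-SVP in the gas phase. As for the climb itself, the blind forecast of 24.0 kcal/mol for the barrier in electronic energy above the separated molecules at ωB97M-V/def2-TZVP//B3LYP-D3(BJ)/def2-SVP in the gas phase lies 6.9 kcal/mol under the calculated value.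

The next question is the starting point of the count. A second count yields a barrier that comes to 32.2 kcal/mol above the complex of the two partners, in electronic energy at ωB97M-V/def2-TZVP//B3LYP-D3(BJ)/def2-SVP in the gas phase. The same comparison on the geometry's own level comes next. Counted from the complex of the two partners the barrier in electronic energy at B3LYP-D3(BJ)/def2-SVP in the gas phase is 3.1 kcal/mol higher than counted from the separated molecules. One caution: in a basis of this size each partner borrows the other's basis functions once the two are close, which lowers the complex and the transition state by a few kcal/mol against the separated molecules (basis-set superposition).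

The remaining question is the level of theory, on unchanged structures. Level after level on the same structures (the saddle point and the minima on both sides, from B3LYP-D3(BJ)/def2-SVP), the barrier in electronic energy above the separated molecules in the gas phase reads 24.7 kcal/mol at B3LYP-D3(BJ)/def2-SVP, 23.6 kcal/mol at B3LYP-D3(BJ)/6-31G(d), 30.8 kcal/mol at ωB97X-D/6-311+G(d,p), 32.1 kcal/mol at ωB97X-D/def2-TZVP and 30.9 kcal/mol at ωB97M-V/def2-TZVP. Set against the starting level of the series, going from B3LYP-D3(BJ)/def2-SVP to B3LYP-D3(BJ)/6-31G(d)//B3LYP-D3(BJ)/def2-SVP, in electronic energy in the gas phase, lowers the barrier, counted from the separated molecules, by 1.1 kcal/mol. Going from B3LYP-D3(BJ)/def2-SVP to ωB97X-D/6-311+G(d,p)//B3LYP-D3(BJ)/def2-SVP, in electronic energy in the gas phase, raises the barrier, counted from the separated molecules, by 6.1 kcal/mol, and going from B3LYP-D3(BJ)/def2-SVP to ωB97X-D/def2-TZVP//B3LYP-D3(BJ)/def2-SVP, in electronic energy in the gas phase, raises the barrier, counted from the separated molecules, by 7.4 kcal/mol.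

The step leads to the product ring. The path ends with a reaction energy of -24.5 kcal/mol between the minima at the two ends of the path, in electronic energy at ωB97M-V/def2-TZVP//B3LYP-D3(BJ)/def2-SVP in the gas phase. The same two minima show a reaction energy of -21.4 kcal/mol between the minima at the two ends of the path, in electronic energy at B3LYP-D3(BJ)/def2-SVP in the gas phase. The two sides yield a reaction energy of -26.3 kcal/mol between the separate, relaxed molecules of the two sides, in electronic energy at ωB97M-V/def2-TZVP//B3LYP-D3(BJ)/def2-SVP in the gas phase. The blind forecast of -21.0 kcal/mol for the reaction energy in electronic energy between the separate, relaxed molecules of the two sides at ωB97M-V/def2-TZVP//B3LYP-D3(BJ)/def2-SVP in the gas phase lies 5.3 kcal/mol over the calculated value.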